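Question: what does "the barrier" of this step mean, when one saddle point can be quoted as several numbers?

In `CC(=O)/[CH:9]=[N+:8](/C)[O-:6].CS(=O)(=O)[C:2](C)=[CH2:3]>>CC(=O)[C@H:9]1[N:8](C)[O:6][CH2:3][C@:2]1(C)S(C)(=O)=O`, C9 carries an acetyl group and one hydrogen and is double-bonded to N8, which bears a methyl group, a positive formal charge and O6 with a negative formal charge. On the other partner, C2 bears a methyl group and a methylsulfonyl group, and C3 is a methylene end. The step drawn here, read from left to right, is a 1,3-dipolar cycloaddition of a nitrone to an alkene. C9-C2 and O6-C3 form, and the product holds a ring of five atoms: C9, N8, O6, C3 and C2. The transition state in question is endo, with the acetyl carbonyl group s-trans to the C9-N8 double bond.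

How high is this saddle point, in which kind of energy, and counted from which zero? Unless something else is named, barriers are counted from the separated molecules and given in electronic energy, in the gas phase, at ωB97M-V/def2-TZVP//B3LYP-D3(BJ)/def2-SVP. On that convention the answer begins with a barrier that comes to 8.6 kcal/mol above the separated molecules, in electronic energy at ωB97M-V/def2-TZVP//B3LYP-D3(BJ)/def2-SVP in the gas phase.

Now the kinds of energy, one at a time. Zero-point energy brings a barrier that comes to 10.1 kcal/mol above the separated molecules, in electronic energy with zero-point energy at ωB97M-V/def2-TZVP//B3LYP-D3(BJ)/def2-SVP in the gas phase. Enthalpy brings a barrier that comes to 9.4 kcal/mol above the separated molecules, in enthalpy at ωB97M-V/def2-TZVP//B3LYP-D3(BJ)/def2-SVP in the gas phase. Free energy brings a barrier that comes to 24.2 kcal/mol above the separated molecules, in free energy (harmonic, 1 atm) at ωB97M-V/def2-TZVP//B3LYP-D3(BJ)/def2-SVP in the gas phase. The treatment of low modes then gives a barrier that comes to 24.6 kcal/mol above the separated molecules, in free energy (low modes after Grimme, 1 atm) at ωB97M-V/def2-TZVP//B3LYP-D3(BJ)/def2-SVP in the gas phase.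

The standard state of a dissolved species fixes the concentration at which its free energy is counted. With that change of standard state, the harmonic treatment yields a barrier that comes to 22.3 kcal/mol above the separated molecules, in free energy (harmonic, 1 M) at ωB97M-V/def2-TZVP//B3LYP-D3(BJ)/def2-SVP in the gas phase. The low-mode treatment, at the same standard state, yields a barrier that comes to 22.7 kcal/mol above the separated molecules, in free energy (low modes after Grimme, 1 M) at ωB97M-V/def2-TZVP//B3LYP-D3(BJ)/def2-SVP in the gas phase.

From where is the barrier counted? The two partners also form a complex, and this minimum at the reactant end of the path is a second zero. From it, the calculation finds a barrier that comes to 18.9 kcal/mol above the complex of the two partners, in electronic energy at ωB97M-V/def2-TZVP//B3LYP-D3(BJ)/def2-SVP in the gas phase. The same zero in free energy carries a barrier that comes to 22.1 kcal/mol above the complex of the two partners, in free energy (harmonic, 1 atm) at ωB97M-V/def2-TZVP//B3LYP-D3(BJ)/def2-SVP in the gas phase. Counted from the complex of the two partners the barrier in electronic energy at B3LYP-D3(BJ)/def2-SVP in the gas phase is 15.7 kcal/mol higher than counted from the separated molecules. Keep basis-set superposition in mind: with a double-zeta basis, partners that sit close use each other's basis functions, so the complex and the saddle point both come out a few kcal/mol too low relative to the separated molecules.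

Where does the step lead? The path shows a reaction energy that comes to -11.6 kcal/mol between the minima at the two ends of the path, in electronic energy at B3LYP-D3(BJ)/def2-SVP in the gas phase. The step ends with a reaction energy that comes to -19.9 kcal/mol between the minima at the two ends of the path, in electronic energy at ωB97M-V/def2-TZVP//B3LYP-D3(BJ)/def2-SVP in the gas phase.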